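Bonds to make and break in this one, with labels on the reacting atoms: `O[CH3:5].C[C-:6]=[N+:8]=[CH2:7]>>C/[C:6](=[N:8]/[CH3:7])[CH2:5]O`. This step is classed by the bonds that change in it: a carbon-carbon bond forms, a carbon-hydrogen bond forms, a carbon-hydrogen bond breaks and a carbon-nitrogen double bond becomes a single bond; the other members are steps that start from two molecules, taken from a public data set and computed anew, that share this pattern. Membership goes by the changing bonds and by which of them share an atom, not by what else the molecules bear; the largest member has 10 non-hydrogen atoms.

Two bonds to make: C5-C6, between the two molecules, and C7-H5, at the methylene end of the partner. One bond to break: C5-H5, in methanol. C7-N8 drops to a single bond. Of the named atoms, C5 and H5 belong to methanol, and C6, N8 and C7 belong to the partner.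

Methanol, `[CH3:5]O`, is the plain one. Its carbon, C5, carries the hydroxyl group and three hydrogens, and H5 is one of those three. The partner, `[CH2:7]=[N+:8]=[C-:6]C`, is an open chain of three atoms with a methyl group on one end. N8 stands in the middle, double-bonded to each of its two carbons, and carries the formal positive charge. C6 carries the formal negative charge and the methyl group. C7 is the methylene end and carries two hydrogens.

The product, `[CH3:7]/[N:8]=[C:6](/C)[CH2:5]O`, is a neutral imine with both formal charges gone. C6 now bears a hydroxymethyl group built on C5, next to its methyl group. C7 now bears the former H5 and has become a methyl group on N8.

The two barriers are taken from the separated molecules; one level serves throughout, B3LYP-D3(BJ)/def2-SVP, for geometries and harmonic frequencies too; free energies are for ideal gases at 1 atm each, 298.15 K; in this class two molecules meet at the saddle point. Zero-point energy, thermal enthalpy and entropy all change on the way up; the first two changes, and minus the temperature times the third, make the electronic barrier a free energy of activation. This step's barrier is 36.4 kcal/mol in electronic energy and 45.8 kcal/mol in free energy: a correction of +9.4 kcal/mol. Two molecules become one unit at the saddle point, so free motion turns into vibration: the entropy term alone comes to +11.4 kcal/mol. Among 64 steps of this class the correction runs from +8.0 kcal/mol to +11.4 kcal/mol in four cases of five, with +9.7 kcal/mol as its median; the step told here lies inside that range. An estimate for a further step of the class: its electronic barrier and 9.7 kcal/mol on top, give or take 1.7 kcal/mol; at least four counted steps in five bear that out. Applied here the rule yields 46.1 kcal/mol, the calculation 45.8 kcal/mol; that leaves 0.3 kcal/mol, which is inside the margin.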